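Start at the far end of `Cc1cc(C(N)=O)cc[c:6]1-[n:3]1c(CCC(=O)O)c[cH:5][c:2]1-[c:8]1[cH:1]cc(Cl)c[c:9]1N(C)[CH3:7]`, case A. A benzene ring carries a methyl group on the carbon next to C6 and a primary amide further round, and C6 is bonded to N3 of a pyrrole. That pyrrole holds a propanoic acid chain on the carbon at the other side of N3, and from C2 it reaches through C2-C8 to a second benzene ring, with a chlorine opposite C8 and a dimethylamino group on C9.

Now take `CCNC(=O)Nc1c[c:13](-[c:14]2nc(C(F)(F)F)cs2)[c:11](-[c:15]2[cH:17]c3ncccc3n[c:19]2[N:12]2C[C@H]3CCC[C@@H](C2)N3)[cH:16]n1`, case B, from its ethyl urea end. The urea sits on a pyridine, which holds a thiazole through C13-C14; that thiazole bears a trifluoromethyl group, and C14 lies between its sulfur and its nitrogen. C16 of the pyridine stands next to the ring nitrogen. From C11, the bond C11-C15 leads to a fused pair of pyridine rings, where C19 stands next to a ring nitrogen and carries a bridged diamine through C19-N12, with a free amine in the bridge.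

A neural network potential named OrbMol v2 provided both geometries and energies. Alike at the moving part, each link is a single bond between two ring carbons, with ring atoms flanking it on both sides. It differs in the rings themselves: C2 lies in a pyrrole and C11 in a pyridine, while C8 lies in a lone benzene ring and C15 in a fused pair. Each shows the passage of two linked aromatic rings through one plane.

Begin with case A. Of the four atoms beside the axis of case A, C9 bears a nitrogen substituent, C1 bears a hydrogen, N3 bears an aryl ring and C5 bears a hydrogen. Going through the plane brings N3 of case A past C1 and C5 past C9. The twist of one ring against the other of case A moves from about 55° through 19° at the saddle to about 45°. The torsion angle N3-C2-C8-C9 of case A measures 157° at the saddle. On the edge where N3 of case A faces C1, the closest contact at the saddle point is C6···H1 at 2.28 Å. At the saddle point, where C5 of case A meets C9, H5···H7 is down to 2.27 Å. C2-C8 of case A reads 1.48 Å in the transition state, against 1.47 Å in the form it leaves and 1.47 Å in the form it reaches. Gas-phase electronic energy is meant, counted from the first minimum. The path meets a saddle point 11.0 kcal/mol above the start for case A. One starting conformer of each molecule was followed. Counted from the start, the final form of case A is 2.0 kcal/mol higher. Here the tally gives a return barrier of case A of 9.0 kcal/mol. The potential was trained to match ωB97M-V in def2-TZVPD.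

Turn to the second drawing. Next to the axis of case B, C16 bears a hydrogen, C13 bears an aryl ring, C17 bears a hydrogen and C19 bears a nitrogen substituent. At the transition state C13 of case B faces C17 and C16 faces C19. At the transition state the twist of one ring against the other of case B comes to 4°; it is about 70° in the form it leaves and about 65° in the form it reaches. A turn about C13-C14 of case B comes with the motion. The group joined through C19-N12 of case B turns as well. At the transition state, where C13 of case B meets C17, C14···H17 is down to 2.19 Å. On the edge where C16 of case B faces C19, the closest contact at the transition state is H16···N12 at 2.10 Å. C11-C15 of case B is 1.49 Å in the form it leaves, 1.50 Å in the transition state and 1.49 Å in the form it reaches. Its course crosses a saddle point 17.4 kcal/mol above the start for case B. Each molecule has one computed saddle point here, and others may exist. Counted from the start, the final form of case B is 1.5 kcal/mol higher. That leaves 15.9 kcal/mol for the reverse step of case B. Case B has the higher barrier, 6.4 kcal/mol above that of case A. Look again at the two outer ends, the acid chain on one and the urea on the other. The molecules differ in more than the groups next to the axis.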